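In `CS(=O)(=O)[C:4]([CH:8]=[CH2:6])=[CH2:9].c1coc(C[CH:2]=[O:3])n1>>CS(=O)(=O)[C:4]1=[CH:8][CH2:6][O:3][C@@H:2](Cc2ncco2)[CH2:9]1`, the methylsulfonyl group sits on C4, an inner carbon of the four-carbon chain C9, C4, C8, C6, and C9 and C6 are the two methylene ends of that chain. The aldehyde carbon C2 carries a methylene group linked to an oxazole ring, and O3 is its carbonyl oxygen. The two sides of the drawing fix what must change. C9-C2 and C6-O3 form, which closes a ring of six atoms in the product. C4-C8 rises to a double bond, C9-C4 and C8-C6 drop to single bonds, and C2-O3 drops to a single bond. The methylsulfonyl group stays on C4 throughout.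

The step drawn here, read from left to right, is a hetero-Diels-Alder reaction of a diene with a heterodienophile.

From the structures alone, one would expect a demanding step. The forecaster reasoned that both partners are electron poor. It reasoned that the methylsulfonyl group drains electron density from the diene. It judged the aldehyde carbonyl a poor donor. A weak frontier-orbital match in either direction should then push the barrier up. The forecaster thought the strong and polarized carbonyl pi bond would add to the demand. For the overall energy, the forecaster expected a step running downhill. It reasoned that the gain should be smaller than with an all-carbon partner because the carbonyl pi bond is strong.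

The level is ωB97M-V/def2-TZVP//B3LYP-D3(BJ)/def2-SVP in the gas phase, the energies are given in electronic energy and a barrier is counted from the separated molecules, unless something else is named. The transition state computed for this step is the exo one. The saddle point of this step stands at a barrier of 21.8 kcal/mol at ωB97M-V/def2-TZVP//B3LYP-D3(BJ)/def2-SVP in the gas phase, in electronic energy, above the separated molecules. On the height of this climb, the blind forecast of 30.0 kcal/mol for the barrier in electronic energy above the separated molecules at ωB97M-V/def2-TZVP//B3LYP-D3(BJ)/def2-SVP in the gas phase was 8.2 kcal/mol too high.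

The same saddle point can be quoted in other kinds of energy. Zero-point energy brings a barrier of 24.0 kcal/mol at ωB97M-V/def2-TZVP//B3LYP-D3(BJ)/def2-SVP in the gas phase, in electronic energy with zero-point energy, above the separated molecules. The enthalpy counterpart is a barrier of 23.1 kcal/mol at ωB97M-V/def2-TZVP//B3LYP-D3(BJ)/def2-SVP in the gas phase, in enthalpy, above the separated molecules. Free energy then comes in as a barrier of 37.3 kcal/mol at ωB97M-V/def2-TZVP//B3LYP-D3(BJ)/def2-SVP in the gas phase, in free energy (harmonic, 1 atm), above the separated molecules. A separate handling of the low modes gives a barrier of 38.6 kcal/mol at ωB97M-V/def2-TZVP//B3LYP-D3(BJ)/def2-SVP in the gas phase, in free energy (low modes after Grimme, 1 atm), above the separated molecules.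

For a dissolved species, the standard state of a free energy is a fixed reference concentration, in place of the fixed pressure used for a gas. The molar standard state brings a barrier of 35.4 kcal/mol at ωB97M-V/def2-TZVP//B3LYP-D3(BJ)/def2-SVP in the gas phase, in free energy (harmonic, 1 M), above the separated molecules. With the low modes handled after Grimme, the same standard state brings a barrier of 36.7 kcal/mol at ωB97M-V/def2-TZVP//B3LYP-D3(BJ)/def2-SVP in the gas phase, in free energy (low modes after Grimme, 1 M), above the separated molecules.

Turning to the level of theory, one set of structures, the saddle point and the minima on both sides as optimised at B3LYP-D3(BJ)/def2-SVP, gives a barrier in electronic energy above the separated molecules in the gas phase of 14.9 kcal/mol at B3LYP-D3(BJ)/def2-SVP, 20.6 kcal/mol at M06-2X/6-311+G(d,p), 17.8 kcal/mol at M06-2X/6-31G(d), 18.7 kcal/mol at ωB97X-D/def2-SVP and 21.8 kcal/mol at ωB97M-V/def2-TZVP. Set against B3LYP-D3(BJ)/def2-SVP, ωB97X-D/def2-SVP//B3LYP-D3(BJ)/def2-SVP raises the barrier, counted from the separated molecules, by 3.8 kcal/mol; both barriers are in electronic energy in the gas phase. Set against B3LYP-D3(BJ)/def2-SVP, M06-2X/6-31G(d)//B3LYP-D3(BJ)/def2-SVP raises the barrier, counted from the separated molecules, by 2.9 kcal/mol; both barriers are in electronic energy in the gas phase. Set against B3LYP-D3(BJ)/def2-SVP, M06-2X/6-311+G(d,p)//B3LYP-D3(BJ)/def2-SVP raises the barrier, counted from the separated molecules, by 5.7 kcal/mol; both barriers are in electronic energy in the gas phase.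

What remains is where the step leads. The blind forecast of -18.0 kcal/mol for the reaction energy in electronic energy between the separate, relaxed molecules of the two sides at ωB97M-V/def2-TZVP//B3LYP-D3(BJ)/def2-SVP in the gas phase was 15.4 kcal/mol too high. The step has a reaction energy of -33.4 kcal/mol at ωB97M-V/def2-TZVP//B3LYP-D3(BJ)/def2-SVP in the gas phase, in electronic energy, between the separate, relaxed molecules of the two sides. The path has a reaction energy of -26.3 kcal/mol at ωB97M-V/def2-TZVP//B3LYP-D3(BJ)/def2-SVP in the gas phase, in electronic energy, between the minima at the two ends of the path. The same path also has a reaction energy of -22.0 kcal/mol at B3LYP-D3(BJ)/def2-SVP in the gas phase, in electronic energy, between the minima at the two ends of the path.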